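A forecaster working blind had the structures of the two molecules and the bonds that change, with the level and the medium named, and it had no computed energy, length, bond order or charge. The step as drawn is `[C-:5]#[O+:9].NCC[CH3:3]>>NCC[CH2:3][CH:5]=[O:9]`. Carbon monoxide enters with C5 and O9, and the other molecule is a three-carbon chain with an amino group at one end and a methyl group at the other. Partner A is `[C-:5]#[O+:9]`, which bears C5 and O9, and partner B is `[CH3:3]CCN`, which bears H3 and C3. C3 is the methyl carbon, and H3 is one of its hydrogens. Two bonds form, C3-C5 and C5-H3, while C3-H3 breaks, and C5-O9, drawn as a triple bond, drops to a double bond. In the drawn product C5 carries O9, the former H3 and the chain.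

The forecaster pictured H3 moving from C3 onto C5 as C5 attacked C3, in a cyclic three-centre arrangement. The forecaster reasoned that C5 would have to make a bond to carbon and accept a hydrogen in the same motion. It reasoned that the C3-H3 bond would be strong. It thought the amino group too remote to help at C3, and it thought C3 a plain primary site with no adjacent pi system. The forecaster reasoned that the bonds lost and the bonds gained would roughly balance, so the step should have no driving force. The forecaster expected the cyclic geometry to force poor orbital overlap, and the barrier should therefore reflect both handicaps. The forecaster pictured H3 between the two carbons and a little closer to C5, with C3-C5 still long. The forecaster concluded that bond making and bond breaking would both be partly advanced, and that the transition state would be central.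

On the calculated path the breaking bond starts with C3-H3 measuring 1.10 Å at the reactant end of the path and reaches C3-H3 measuring 1.74 Å at the transition state. The optimised transition state has C5-H3 measuring 1.10 Å; the forecast of 1.45 Å for C5-H3 came out 0.35 Å too long. Beside it the structure shows C3-C5 measuring 2.12 Å. The forecast of 2.05 Å for C3-C5 came out 0.07 Å too short, which counts as a hit. The path closes with C5-H3 measuring 1.12 Å at the product end of the path and C3-C5 measuring 1.51 Å.

How high this geometry lies is the next question. What follows is electronic energy at ωB97M-V/def2-TZVP on geometries from B3LYP-D3(BJ)/def2-SVP in the gas phase wherever nothing else is named, with each barrier counted from the complex of the two partners. Across the two partners, the 2.2 kcal/mol of electronic energy to distort partner A, the 58.7 kcal/mol of electronic energy to distort partner B and the electronic interaction energy of 17.7 kcal/mol between them add up to the barrier of 78.6 kcal/mol in electronic energy above the separated molecules at B3LYP-D3(BJ)/def2-SVP in the gas phase. The calculation gives a barrier in electronic energy above the complex of the two partners at ωB97M-V/def2-TZVP//B3LYP-D3(BJ)/def2-SVP in the gas phase that comes to 88.8 kcal/mol. The blind forecast of 80.0 kcal/mol for the barrier in electronic energy above the complex of the two partners at ωB97M-V/def2-TZVP//B3LYP-D3(BJ)/def2-SVP in the gas phase came out 8.8 kcal/mol too low.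

On the orbital side, the gap from the HOMO of partner B to the LUMO of partner A at B3LYP-D3(BJ)/def2-SVP, 5.5 eV, is smaller than the gap from the HOMO of partner A to the LUMO of partner B at B3LYP-D3(BJ)/def2-SVP, 11.7 eV. How far each bond has travelled remains to be read from the electrons. Charges are IAO charges and bond orders are Wiberg bond orders in the IAO basis, at B3LYP-D3(BJ)/def2-SVP. Partner B has given up 0.09 e of charge at the transition state, and partner A has taken up 0.09 e of charge at the transition state. The migrating hydrogen carries a charge of 0.13 e on H3 at the reactant end of the path and a charge of 0.28 e on H3 at the transition state. The structure has a C5-H3 bond order of 0.82 and a C3-C5 bond order of 0.66, along with a C3-H3 bond order of 0.08. The carbon-oxygen bond of partner A shows a C5-O9 bond order of 2.12. In terms of progress, C5-H3 has covered 91% of the way to its product bond order, while C3-C5 has covered 66% of the way to its product bond order. C3-H3 has covered 92% of the way to its product bond order. The path also shows a synchronicity of 0.90 at the transition state. The three forming and breaking bonds have made 83% of their change in bond order on average at the transition state. The blind forecast that the transition state would be central does not hold: the transition state is late.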